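`C=C[N:6]=[N+:8]=[N-:3].C[C:5]#[C:7]c1ccccn1`

Two bonds have to be made here, N6-C7 and N3-C5, and in the drawing none has to be broken; we put the whole reaction on the board: `C=C[N:6]=[N+:8]=[N-:3].C[C:5]#[C:7]c1ccccn1>>C=C[n:6]1[n:8][n:3][c:5](C)[c:7]1-c1ccccn1`. Let us read the left side slowly. In the azide `C=C[N:6]=[N+:8]=[N-:3]` three nitrogens stand in a row: N6 carries the vinyl group, N8 sits in the middle with the formal positive charge, and N3 is the terminal atom with the formal negative charge. In the alkyne `C[C:5]#[C:7]c1ccccn1` the triple bond joins C5 and C7. C5 carries the methyl group, and C7 carries the pyridine ring, attached at the ring carbon next to the ring nitrogen.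

Now the right side. The product `C=C[n:6]1[n:8][n:3][c:5](C)[c:7]1-c1ccccn1` holds a five-membered ring with three nitrogens and two carbons. Going round it, we pass N6, N8, N3, C5 and C7, and then come back to N6. The vinyl group stays on N6, the pyridine ring stays on C7, and the methyl group stays on C5. Neither N8-N3 nor C7-C5 comes apart: each is a bond on both sides of the arrow, and C7-C5 is a triple bond on the left and a ring bond on the right.

As drawn, from left to right, this step is a 1,3-dipolar cycloaddition of an azide to an alkyne.

Two conventions go on the board now. Unless something else is named, an energy here is an electronic energy at B3LYP-D3(BJ)/def2-SVP in the gas phase, and a barrier is counted from the complex of the two partners. Also, the charges are IAO charges and the bond orders are of Wiberg's kind, in the IAO basis.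

We keep our eyes on the two pairs that the product holds bonded, N6 with C7 and N3 with C5. At 4% of the stretch of the path in which the bonds change the electronic energy at B3LYP-D3(BJ)/def2-SVP in the gas phase is 14.9 kcal/mol above the complex of the two partners, with N6-C7 at 2.44 Å (bond order 0.08), N3-C5 at 2.55 Å (0.07).

Where does the transition state for making N6-C7 and N3-C5 lie? The transition state comes at 31% of the stretch of the path in which the bonds change.

How much of their change in bond order have N6-C7 and N3-C5 made at the transition state? The two forming bonds have made 21% of their change in bond order at the transition state, on average: by that measure (under 40% early, over 60% late) it is early; where it lies on the way, in per cent of the stretch, is another measure.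

How high is the pass that leads to N6-C7 and N3-C5? In the calculation the climb to it comes out as a barrier of 20.1 kcal/mol in electronic energy above the complex of the two partners at B3LYP-D3(BJ)/def2-SVP in the gas phase. Right beside it we write a barrier of 24.8 kcal/mol in electronic energy above the complex of the two partners at ωB97M-V/def2-TZVP//B3LYP-D3(BJ)/def2-SVP in the gas phase.

Along the path the bonds change in one stage.

We look again at the pair N6-C7 and N3-C5, on the far side of the pass. At 51% of the stretch of the path in which the bonds change the electronic energy at B3LYP-D3(BJ)/def2-SVP in the gas phase is 13.7 kcal/mol above the complex of the two partners, with N6-C7 at 2.05 Å (bond order 0.50), N3-C5 at 1.86 Å (0.63). The point at 51% of that stretch is not the path's end: its energy stands 78.9 kcal/mol above the minimum at the product end of the path. The calculation gives a reaction energy of -65.2 kcal/mol in electronic energy between the minima at the two ends of the path at B3LYP-D3(BJ)/def2-SVP in the gas phase.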